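`CC[C:6](=[O:9])/[CH:1]=[C:2](/C)[O:5][C:8](=O)c1cccc(Cl)c1`

As drawn, C2 is the enol carbon: it carries a methyl group and the oxygen O5, and a double bond joins it to C1. C1 bears one hydrogen and is bonded on its other side to C6, the carbonyl carbon of a ketone. C6 carries an ethyl group and the carbonyl oxygen O9. O5 is the single-bonded oxygen of an ester: it links C2 to C8, and C8 is the carbonyl carbon of an aroyl group whose benzene ring has a chlorine atom in the meta position. The reactant `CC[C:6](=[O:9])/[CH:1]=[C:2](/C)[O:5][C:8](=O)c1cccc(Cl)c1` is therefore an enol ester with a propanoyl group on C1. The chain O5, C2, C1, C6, O9 holds five atoms, and the aroyl group stands on one of its two end atoms.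

In the reaction the aroyl group moves to the other end of this chain: the O9-C8 bond forms and the O5-C8 bond breaks. Within the chain the double bonds change places: C6-C1 rises to a double bond, C2-O5 rises to a double bond, O9-C6 drops to a single bond and C1-C2 drops to a single bond.

The product `CC/[C:6](=[CH:1]/[C:2](C)=[O:5])[O:9][C:8](=O)c1cccc(Cl)c1` is again an enol ester and an isomer of the reactant. O9 now links C6 to C8, and the ethyl group remains on C6, which has become the enol carbon. C1 keeps its hydrogen. C2 keeps its methyl group and is now the carbonyl carbon of an acetyl group, with O5 as its carbonyl oxygen. The aroyl group, with its ring and chlorine atom unchanged, stands on O9. The ketone of the reactant is a propanoyl group and its enol carbon carries a methyl group; the ketone of the product is an acetyl group and its enol carbon carries an ethyl group.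

For this reaction's class there is a card, counted over 35 reactions that we computed ourselves; as drawn, each is a 1,5-shift of an acyl group between the two oxygens of an enol ester of a 1,3-dicarbonyl compound, and each has a path that joins its two ends; all of them start from an enol formate, acetate or other ester formed at the acetyl group of a 1,3-diketone, or an enol acetate formed at the formyl group of a 3-oxoaldehyde, and have 14 to 23 non-hydrogen atoms in all; the same holds of this reaction, which is not one of them. A barrier counts from the minimum at the reactant end of the path; all energies are electronic, at ωB97M-V/def2-TZVP//B3LYP-D3(BJ)/def2-SVP in the gas phase. Eight of ten barriers of the card lie between 12.4 kcal/mol and 16.6 kcal/mol; the median, 14.5 kcal/mol, is the estimate for this reaction. Tried on its own members, each left out in turn, the median of the others misses the calculated barrier by 1.1 kcal/mol on the mean; 77% of these estimates lie within two kcal/mol. This reaction's barrier from the calculation itself is 15.8 kcal/mol. This barrier lies inside the span in which eight of ten of the card's barriers lie. At 1.3 kcal/mol too low, the estimate's miss is about as large as the card's mean error of 1.1 kcal/mol. At the saddle point, O9-C8: between 1.67 Å and 1.78 Å in eight of ten of the card's reactions, 1.75 Å in their median, which is the estimate, 1.71 Å in the calculation, 0.04 Å apart; O5-C8: between 1.68 Å and 1.80 Å in eight of ten of the card's reactions, 1.76 Å in their median, which is the estimate, 1.70 Å in the calculation, 0.06 Å apart. Judged by how far the bond changes have come, the transition state is central.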